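What does the one new carbon-carbon bond of this step cost us? Let us put the reaction on the board: `c1cc(/C=N/c2ccc(cc2O)C(=O)O)ccc1-c1ccc(cc1)/C=N/c1ccc([c:2]c1OC[CH:5]=[CH2:9])C(=O)O>>c1c(ccc(c1)/C=N/c1c2[c:2]([CH2:9][CH:5]CO2)c(C(=O)O)cc1)-c1ccc(/C=N/c2c(cc(cc2)C(=O)O)O)cc1`. This is a six-membered ring closure by an aryl radical on an allyl group.

We read the left side slowly. C2 is a ring carbon that carries neither a hydrogen nor a substituent, and it holds the unpaired electron. One ring neighbour of C2 bears the carboxylic acid group, and the other bears the allyloxy oxygen. From that oxygen a methylene group runs to C5, and C5 is double-bonded to the terminal carbon C9. The rest of the molecule, out through the biaryl unit and the second imine link, holds none of the labelled atoms.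

Now the right side. C9-C2 forms, C9-C5 drops to a single bond, and no bond breaks as drawn. The unpaired electron now sits on C5.

Two questions, then. How far apart are C2 and C9 in the transition state, and how much has the double bond stretched there? For reference we note C9-C5 at 1.32 Å at the path's reactant end. The calculation places C9-C2 at 2.34 Å at the saddle, beside C9-C5 at 1.34 Å at the transition state. For the finished ring we write down C9-C2 at 1.52 Å at the product end of the path, beside C9-C5 measuring 1.48 Å at the product end of the path.

How high is the climb, and where does the step finish? For the energies, barriers count from the reactant-side minimum, in gas-phase electronic energy. The neural network potential OrbMol v2 gave energies and coordinates. For this closure we have a barrier that comes to 5.7 kcal/mol. The step finishes with a -36.3 kcal/mol reaction energy between the minima at either end. The barrier is that of a single initial conformer. The potential was fitted to ωB97M-V/def2-TZVPD.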